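Groups at the reacting atoms, read off `CC[C:2]#[N+:7][CH2-:4].CC[C:9]#[C:3]C>>CC[C:2]1=[N:7][CH2:4][C:9](CC)=[C:3]1C`: C2 carries an ethyl group, C4 is a methylene end on N7, C9 carries an ethyl group and C3 a methyl group. As drawn, from left to right, this step is a 1,3-dipolar cycloaddition of a nitrile ylide to an alkyne. The nitrile ylide `[CH2-:4][N+:7]#[C:2]CC` is a chain of three atoms, C2, N7 and C4, with a formal positive charge on N7 and a formal negative charge on C4. The alkyne `C[C:3]#[C:9]CC` is unsymmetrical, with C3 and C9 as its two triple-bonded carbons. Note the pairing as drawn: C2-C3 forms between the ethyl-bearing end of the chain and the methyl-bearing alkyne carbon, and C4-C9 forms between the methylene end and the ethyl-bearing alkyne carbon. The product `CC[C:2]1=[N:7][CH2:4][C:9](CC)=[C:3]1C` is neutral and has a new five-membered ring of C2, N7, C4, C9 and C3, with a carbon-nitrogen double bond at C2 and a carbon-carbon double bond between C3 and C9. Counted from the separated molecules: electronic energies, gas phase, geometries from B3LYP-D3(BJ)/def2-SVP throughout. At B3LYP-D3(BJ)/def2-SVP this step's barrier is 8.7 kcal/mol, at B3LYP-D3(BJ)/def2-TZVP 10.4 kcal/mol: a move by +1.7 kcal/mol. In its class the 415 steps computed alike have a median move of +1.6 kcal/mol; eight of ten moves range from +1.3 kcal/mol to +2.2 kcal/mol: this step lies inside that span. For a next step computed alike expect the barrier at B3LYP-D3(BJ)/def2-TZVP within 0.6 kcal/mol of its barrier at B3LYP-D3(BJ)/def2-SVP plus the class's median: eight of ten or more of the steps counted came within the allowance. With no median added, this step's two barriers, 8.7 kcal/mol and 10.4 kcal/mol, are 1.7 kcal/mol apart; the class's median added gives a sum of 10.3 kcal/mol, 0.1 kcal/mol away: within the allowance. This step is one of the 415 steps counted.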